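The forecaster could see the structures, the bonds that change, the level and the medium, and it could see no number of the calculation. Here is the step as it stood before that reader: `C[C:8]#[N+:4][CH2-:5].CN(C)C(=O)C[C:7]#[CH:3]>>CN(C)C(=O)C[C:7]1=[CH:3][CH2:5][N:4]=[C:8]1C`. The step drawn here, read from left to right, is a 1,3-dipolar cycloaddition of a nitrile ylide to an alkyne. Partner A is `[CH2-:5][N+:4]#[C:8]C`, which bears N4, C5 and C8, and partner B is `[CH:3]#[C:7]CC(=O)N(C)C`, which bears C3 and C7.

What can be read from the drawing alone? Two bonds form, C8-C7 and C5-C3. The product is drawn with a five-membered ring. The methyl group stands on C8, the methylene that leads to the dimethylamide group stands on C7, and C3 carries only hydrogen. Nothing in the drawing gives a length, a height or a charge, and any statement on those has to begin as a guess.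

The forecaster reasoned that the filled orbital of partner A should feed the empty orbital of partner B. It expected the largest coefficient of that empty orbital to sit on the terminal carbon C3. The forecaster concluded that C5-C3 should be the shorter of the two forming bonds at the transition state. It expected C8-C7 to be the longer one, since the methyl on C8 and the methylene substituent on C7 should keep that bond long. The forecaster argued that a reactive partner A and a strongly exothermic step should give an early transition state. It reasoned that those same grounds should fix the height of the barrier above the complex of the two partners.

What has to be known before any length can be trusted? One needs a true saddle point between the two ends. The optimised structure has a single imaginary frequency of 349i cm-1, and the path runs in one stage.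

How long, then, is the bond at the terminal carbon? The saddle point has a C5-C3 distance of 2.49 Å at the transition state. The forecast of 2.20 Å for C5-C3 proved 0.29 Å too short. What of the bond at C7? Here the optimised structure shows a C8-C7 distance of 2.46 Å. The forecast of 2.62 Å for C8-C7 proved 0.16 Å too long. For scale, compare a C8-C7 distance of 1.49 Å at the product end of the path and a C5-C3 distance of 1.50 Å.

A distance alone leaves a question open: how much bonding exists across it? Bond orders are Wiberg bond orders in the IAO basis and charges are IAO charges, at B3LYP-D3(BJ)/def2-SVP. On that measure the saddle point carries a C8-C7 bond order of 0.20 at the transition state and a C5-C3 bond order of 0.21. The two forming bonds have made 19% of their change in bond order on average. The blind forecast that the transition state would be early holds: the saddle point is early.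

Does one of the two new bonds stand out? At the transition state, C5-C3 and C8-C7 are about equally far along, with a synchronicity of 0.95 at the transition state. A further measure is the motion across the saddle point itself: of the stretching of the two forming bonds in the imaginary mode, C5-C3 makes up 65%. What of C7-C3 and C5-N4? The same structure has a C7-C3 bond order of 2.64 at the transition state and a C5-N4 bond order of 1.46.

How do the frontier orbitals of the two partners line up? The gap from the HOMO of partner B to the LUMO of partner A at B3LYP-D3(BJ)/def2-SVP, 6.6 eV, is larger than the gap from the HOMO of partner A to the LUMO of partner B at B3LYP-D3(BJ)/def2-SVP, 5.7 eV. Which way has charge gone at the saddle point? Partner A has given up 0.12 e of charge at the transition state, and partner B has taken up 0.12 e of charge at the transition state. And at C8? The path starts with a charge of -0.06 e on C8 at the reactant end of the path and reaches a charge of 0.05 e on C8 at the transition state.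

Only the energies remain, and they need a stated convention. What follows is electronic energy at ωB97M-V/def2-TZVP on geometries from B3LYP-D3(BJ)/def2-SVP in the gas phase, with each barrier counted from the complex of the two partners, wherever nothing else is named. How do the two ends of the path compare? The step comes with a -92.6 kcal/mol reaction energy between the minima at the two ends of the path, in electronic energy at ωB97M-V/def2-TZVP//B3LYP-D3(BJ)/def2-SVP in the gas phase. What remains is the height of the pass. The step has to clear a barrier that comes to 10.0 kcal/mol above the complex of the two partners, in electronic energy at ωB97M-V/def2-TZVP//B3LYP-D3(BJ)/def2-SVP in the gas phase. The blind forecast of 11.0 kcal/mol for the barrier in electronic energy above the complex of the two partners at ωB97M-V/def2-TZVP//B3LYP-D3(BJ)/def2-SVP in the gas phase proved 1.0 kcal/mol too high, which counts as a hit.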